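Which bonds are new and which are gone in `C[Si](C)(C)C[CH2:3][CH2:2][O:4][CH:5]=[O:7]>>C[Si](C)(C)C[CH:3]=[CH2:2].[O:4]=[CH:5][OH:7]`, and what molecules stand on its two sides?

The formate group sits on C2 through O4, and the neighbouring carbon C3 carries H3 and a trimethylsilylmethyl group, in the reactant `C[Si](C)(C)CCCOC=O`. The step drawn here, read from left to right, is an ester pyrolysis (syn elimination of an acid from a carboxylic or carbonic ester).

O4 links C2 to the formyl carbon C5, which bears its own hydrogen and the carbonyl oxygen O7. C2 and C3 are methylene carbons of one chain, and the silicon with its three methyl groups stands one carbon beyond C3. The product side holds two separate molecules. `[CH2:2]=[CH:3]C[Si](C)(C)C` is allyltrimethylsilane, with the silicon-bearing methylene group on C3 and with C2 as its terminal methylene carbon. `[O:4]=[CH:5][OH:7]` is formic acid. H3 passes from C3 to O7: H3-O7 forms and H3-C3 breaks. C2-O4 also breaks, and this separates the two product molecules. C3-C2 rises to a double bond. O4-C5 rises to a double bond, and C5-O7 drops to a single bond. In the acid, O4 is the carbonyl oxygen and O7 is the hydroxyl oxygen.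

All energies are electronic energies in the gas phase; both levels are run on one set of geometries, from B3LYP-D3(BJ)/def2-SVP; each reaction energy is taken between the separate, relaxed molecules of the two sides. The reaction energy of this step is 14.4 kcal/mol at B3LYP/def2-SVP, 19.1 kcal/mol at B3LYP-D3(BJ)/def2-SVP: the reaction energy shifts by +4.7 kcal/mol. In this class, with 220 steps counted, shifts run from +3.9 kcal/mol to +6.5 kcal/mol in eight cases of ten, with a median of +4.8 kcal/mol; among those counted, this step lies inside that span. For a further step of this class, the estimate of the reaction energy at B3LYP-D3(BJ)/def2-SVP is the value at B3LYP/def2-SVP plus 4.8 kcal/mol, with a margin of 1.7 kcal/mol (how far that span reaches from its median); the margin tells how well the one level can stand in for the other in this class, not how accurate either is. Worked on this step, 14.4 kcal/mol plus 4.8 kcal/mol makes 19.2 kcal/mol; the calculation at B3LYP-D3(BJ)/def2-SVP has 19.1 kcal/mol, a gap of 0.1 kcal/mol, inside the margin.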